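Two reactions to keep apart: `F[C:1](=[CH2:4])/[CH:5]=[CH:11]\[CH:9]=[CH:8]/[CH3:6]>>F/[C:1]([CH3:4])=[CH:5]/[CH:11]=[CH:9]\[CH:8]=[CH2:6]` is the fluoro member and `C[Si](C)(C)[C:1](=[CH2:4])/[CH:5]=[CH:11]\[CH:9]=[CH:8]/[CH3:6]>>C[Si](C)(C)/[C:1]([CH3:4])=[CH:5]/[CH:11]=[CH:9]\[CH:8]=[CH2:6]` is the trimethylsilyl member. Taken from left to right as drawn, the one reaction is a [1,7]-sigmatropic hydrogen shift and so is the other.

Same in both: an open chain of seven carbons, running C4, C1, C5, C11, C9, C8, C6, with three double bonds on each side of the arrow. The left-hand side is a triene with a methylene end at C4 and a methyl end at C6. The right-hand side is a triene with a methyl end at C4 and a methylene end at C6. For both reactions, H6-C4 is the new bond on the right-hand side, and H6-C6 is gone from it. C6-C8, C9-C11 and C5-C1 are drawn single on the left-hand side and double on the right-hand side. C8-C9, C11-C5 and C1-C4 are drawn double on the left-hand side and single on the right-hand side.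

The one changed group sits on C1: a fluorine atom in the fluoro member, a trimethylsilyl group attached through silicon in the trimethylsilyl member. On the left-hand side its carbon belongs to the C1-C4 double bond, and on the right-hand side to the C5-C1 double bond. On both sides the group stands directly on C1, an atom whose own bonds change, next to C4 and five bonds along the chain from C6.

The four reaction energies are electronic energies, computed at B3LYP-D3(BJ)/def2-SVP; right-hand side less left-hand side, taken between the reactant and the product, each at its lowest located minimum: that is either member's reaction energy; a difference of 1.0 kcal/mol or less is too close to call; above that, the lower reaction energy is the more negative or less positive one; the structures of reactants and products were optimised once, in the gas phase, and both media use them. The fluoro member has a reaction energy of -1.8 kcal/mol in the gas phase, the trimethylsilyl member one of -3.1 kcal/mol: a difference of 1.3 kcal/mol, and the trimethylsilyl member lies lower. For the reaction energy in a conductor-like polarizable continuum model of acetonitrile the calculation returns -2.4 kcal/mol for the fluoro member and -3.5 kcal/mol for the trimethylsilyl member; the trimethylsilyl member's reaction energy is the lower of the two, by 1.1 kcal/mol. The trimethylsilyl member's reaction energy less the fluoro member's equals the energy of an exchange on paper, in which the trimethylsilyl member's reaction runs forwards and the fluoro member's backwards. On going from the gas phase to the conductor-like model of acetonitrile the reaction energy of the fluoro member shifts by -0.6 kcal/mol, the one of the trimethylsilyl member by -0.4 kcal/mol; the difference reads -1.3 kcal/mol in the gas phase and -1.1 kcal/mol in the conductor-like model of acetonitrile and so changes by 0.2 kcal/mol. From 63 reactions of this class 140 pairs were formed and counted: one reaction energy shifts by 0.2 kcal/mol and a pair's difference by 0.2 kcal/mol (median sizes); in eight pairs out of ten the difference changes by 0.6 kcal/mol at most; of 90 pairs with a lower member in the gas phase, that member is still the lower in the conductor-like model of acetonitrile in 87, the other one in none, and the call is too close in 3; this pair was itself counted. For one more pair from the class, take the difference as it stands in the gas phase and use that value in the conductor-like model of acetonitrile: eight pairs out of ten stay within 0.6 kcal/mol; the ranking is kept in 87 of 90 ranked pairs; here the difference is no steadier than a single reaction energy, whose median shift is 0.2 kcal/mol against 0.2 kcal/mol; agreement between the two settings is counted; the accuracy of the continuum model is a separate matter. For this pair the rule is off by 0.2 kcal/mol, a miss within the 0.6 kcal/mol that covers eight pairs in ten; and the trimethylsilyl member keeps the lower reaction energy from the gas phase to the conductor-like model of acetonitrile.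

How often such an estimate holds was counted on some computed cases of the class; for further cases it may hold less often.

On the same geometries the more reliable ωB97M-V/def2-TZVP gives gas-phase reaction energies of -2.7 kcal/mol for the fluoro member and -1.8 kcal/mol for the trimethylsilyl member. By those values the two reaction energies are too close to rank. In acetonitrile, by the same solvent shifts as above, they become -3.3 kcal/mol for the fluoro member and -2.2 kcal/mol for the trimethylsilyl member, so there the fluoro member has the lower reaction energy, the reverse of the order found above.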